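I start with what stays put. Both reactions use the same aldehyde, `Clc1ccccc1[CH:7]=[O:4]`, with the same chlorine on its benzene ring. In both, C7 and O4 of that aldehyde are the reacting atoms. Here is the hydrogen member as drawn: `[CH2:2]=[CH:1][CH:6]=[CH2:8].Clc1ccccc1[CH:7]=[O:4]>>Clc1ccccc1[C@H:7]1[CH2:2][CH:1]=[CH:6][CH2:8][O:4]1`. C2-C7 forms. C8-O4 forms in the same step. The new ring has six atoms: C7, C2, C1, C6, C8 and O4. C7-O4 drops to a single bond, C2-C1 and C6-C8 drop to single bonds, and C1-C6 rises to a double bond.

Now the one change. The hydrogen member has the diene `[CH2:2]=[CH:1][CH:6]=[CH2:8]`. The chloro member has the diene `Cl/[CH:2]=[CH:1]/[CH:6]=[CH2:8]`. The group that varies stands on C2, and C2 is itself an atom that gains a bond. So the change sits directly on a reacting atom. I put my questions down and commit to no answer. What does this chlorine do to the barrier? How far has each new bond come? What happens to the charges on the reacting atoms? Where does the step end?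

The barrier comes first. Unless something else is named, an energy here is an electronic energy at ωB97M-V/def2-TZVP on geometries from B3LYP-D3(BJ)/def2-SVP in the gas phase and a barrier is counted from the separated molecules. In the calculation, going from the hydrogen member to the chloro member raises the barrier in electronic energy above the separated molecules at ωB97M-V/def2-TZVP//B3LYP-D3(BJ)/def2-SVP in the gas phase by 2.5 kcal/mol, from 23.3 kcal/mol to 25.8 kcal/mol.

Now I look at each transition state. By bond order is meant the Wiberg bond order in the IAO basis, by charge the IAO charge, at B3LYP-D3(BJ)/def2-SVP. The reacting atoms form a ring of six atoms in each member, endo in each.

The chlorine stands on C2. The bond to ask about now is C2-C7. The share of its change in bond order that C2-C7 has made at the transition state of the chloro member, 38%, is smaller than that at the transition state of the hydrogen member, 45%. The other new bond closes at the opposite end of the diene, and that is C8-O4. The share of its change in bond order that C8-O4 has made at the transition state of the hydrogen member, 42%, is smaller than that at the transition state of the chloro member, 49%. Now I set the two bonds of the hydrogen member side by side. At the transition state of the hydrogen member, C2-C7 and C8-O4 are about equally far along.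

Next, the charges, starting on the carbon that carries the change. The charge on C2 at the transition state of the hydrogen member, -0.29 e, is more negative than that at the transition state of the chloro member, -0.18 e. I move to the oxygen. The charge on O4 at the transition state of the hydrogen member, -0.43 e, is more negative than that at the transition state of the chloro member, -0.40 e. That leaves C8 and C7, the atoms these two bond to. The two members are about the same in the charge on C8 and the charge on C7, all at the transition state.

Where on the path do these structures stand? The transition state is central in both members.

Then the end of the step, with the new ring closed. The reaction energy in electronic energy between the separate, relaxed molecules of the two sides at ωB97M-V/def2-TZVP//B3LYP-D3(BJ)/def2-SVP in the gas phase for the hydrogen member, -26.5 kcal/mol, and that for the chloro member, -26.5 kcal/mol, are about the same.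

One comparison remains. The barrier in electronic energy above the separated molecules at B3LYP-D3(BJ)/def2-SVP in the gas phase for the chloro member, 19.6 kcal/mol, is higher than that for the hydrogen member, 18.1 kcal/mol.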